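`C[C:5](=[O:2])/[CH:1]=[C:3](/c1cccc(C#N)c1)[CH3:6]>>C/[C:5]([OH:2])=[CH:1]/[C:3](c1cccc(C#N)c1)=[CH2:6]` is the 3-cyanophenyl member, and `CO/[C:3]([CH3:6])=[CH:1]/[C:5](C)=[O:2]>>CO[C:3](=[CH2:6])/[CH:1]=[C:5](/C)[OH:2]` is the methoxy member.

The two reactions shown share their class: either one, taken from left to right as drawn, is a [1,5] sigmatropic shift of hydrogen from a methyl group, cis to the carbonyl group, to the oxygen of an enone or enal, giving a dienol.

One group differs between the two reactions, the group on C3: the 3-cyanophenyl member has a 3-cyanophenyl ring there, and the methoxy member has a methoxy group. On the left-hand side each member is an enone: C5 is the carbonyl carbon bearing O2, C1 is the alkene carbon joined to C5, C3 is the other alkene carbon, and C6 is the methyl carbon on C3 that holds H6. On the right-hand side each member is a dienol: O2 is a hydroxyl oxygen on C5, and C6 is a methylene end on C3. The bond changes are the same in both members. H6-O2 forms and H6-C6 breaks. C6-C3 and C1-C5 each rise to a double bond; C3-C1 and C5-O2 each drop to a single bond. The changed group stands on C3 on both sides: directly on an atom whose bonds change. In the methoxy member its oxygen is the atom joined to C3. In the 3-cyanophenyl member a ring carbon is joined to C3, and the cyano group stands on the ring carbon two ring bonds away from that one.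

Gas phase and electronic energy are common to the four reaction energies; at neither level is a structure relaxed again: reactants and products stand as optimised at B3LYP-D3(BJ)/def2-SVP; lower means more negative or less positive, and a lower member is named only where the two differ by more than 1.0 kcal/mol; a reaction energy is, for both members, the difference between the reactant and the product, each at its lowest located minimum, left-hand side subtracted from right-hand side.

The reaction energies at B3LYP-D3(BJ)/def2-SVP are 9.9 kcal/mol (the 3-cyanophenyl member) and 9.4 kcal/mol (the methoxy member); with a difference of 0.5 kcal/mol no lower member is named.

Taken at ωB97M-V/def2-TZVP, the reaction energy is 9.2 kcal/mol in the 3-cyanophenyl member's case and 10.3 kcal/mol in the methoxy member's, so that the 3-cyanophenyl member lies 1.1 kcal/mol lower.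

The methoxy member's reaction energy less the 3-cyanophenyl member's equals the energy of an exchange on paper, in which the methoxy member's reaction runs forwards and the 3-cyanophenyl member's backwards.

The step from B3LYP-D3(BJ)/def2-SVP to ωB97M-V/def2-TZVP changes the reaction energy of the 3-cyanophenyl member by -0.7 kcal/mol and that of the methoxy member by +0.9 kcal/mol; that takes the difference from -0.5 kcal/mol to +1.1 kcal/mol: a change of 1.6 kcal/mol.

From 120 reactions of this class 148 pairs were formed and counted: signs aside, the median is 0.8 kcal/mol for a reaction energy's shift and 0.6 kcal/mol for a difference's change, and 1.2 kcal/mol bounds the change in eight pairs out of ten; a lower member is named at B3LYP-D3(BJ)/def2-SVP in 89 pairs; at ωB97M-V/def2-TZVP that member stays lower in 65, gives way in 1, and the call is too close in 23; this pair was itself counted for the class.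

Looking ahead to the next pair of this class, no correction is applied: the difference at B3LYP-D3(BJ)/def2-SVP is taken over at ωB97M-V/def2-TZVP, and eight times out of ten that misses by 1.2 kcal/mol or less; the lower member stays the lower in 65 of 89 pairs that can be ranked; single reaction energies are shifted more, but less than twice as much: 0.8 kcal/mol against 0.6 kcal/mol in the median; the accuracy of either level is not what these counts test.

For this pair the rule is off by 1.6 kcal/mol, a miss outside the 1.2 kcal/mol that covers eight pairs in ten; and a ranking is possible at ωB97M-V/def2-TZVP (the 3-cyanophenyl member lower) but not at B3LYP-D3(BJ)/def2-SVP.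

How often such an estimate holds was counted on some computed cases of the class; for further cases it may hold less often.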